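Begin with me at the reactant end of the path, before any bond has started to change, and take the reaction as drawn: `O=[c:3]1[o:6][c:5](-c2ccccc2Cl)[n:9][s:2]1>>O=[C:3]=[O:6].Clc1ccccc1[C:5]#[N+:9][S-:2]`. The step drawn here, read from left to right, is a loss of carbon dioxide from a 1,3,4-oxathiazol-2-one to a nitrile sulfide.

What do you have at this end? You have one molecule, `O=[c:3]1[o:6][c:5](-c2ccccc2Cl)[n:9][s:2]1`, built on a ring of five atoms. Walk round it: C3, O6, C5, N9, S2, and back to C3. C3 is a carbonyl carbon. It carries a double bond to an oxygen outside the ring, an oxygen with no label, and its two ring neighbours are O6 and S2. C5 is joined to O6 by a single bond and to N9 by a double bond, and it carries the one substituent of the ring, a phenyl group. That phenyl group has a chlorine on the carbon next to the one bound to C5, which makes it an ortho-chlorophenyl group. N9 is joined to S2 by a single bond, and neither of these two atoms bears a substituent. None of the reacting atoms carries a hydrogen, and the reactant as drawn has no formal charge on any atom.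

Which bonds have to change? Look at the right-hand side. Two molecules stand there, `O=[C:3]=[O:6]` and `[S-:2][N+:9]#[C:5]c1ccccc1Cl`, so the ring has to come apart in two places. C5-O6 breaks. S2-C3 breaks. Each of these two bonds has one end in the pair C3 and O6, and no new bond forms between atoms that were apart.

What becomes of the pieces of the ring? C3 and O6 leave as a unit, along with the carbonyl oxygen. C3-O6 rises to a double bond, and carbon dioxide stands with C3 at its centre. C5, N9 and S2 stay joined as a chain. C5-N9 rises to a triple bond as drawn. The nitrogen-sulfur bond stays drawn as a single bond, and the chain now bears formal charges: plus on N9, minus on S2. The ortho-chlorophenyl group stays on C5 from end to end.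

Now follow C5-O6 and S2-C3 along the path: where on that road does the saddle point lie?

A bond's progress is the share made of its change in Wiberg bond order from end to end of the path; the energies, electronic, in the gas phase, at B3LYP-D3(BJ)/def2-SVP, count from the minimum at the reactant end of the path. The barrier comes to 31.0 kcal/mol, the reaction energy to +4.2 kcal/mol. The saddle point in numbers: C5-O6 2.04 Å (bond order 0.28) and S2-C3 2.17 Å (bond order 0.54). 60%: so far, on the mean, the two breaking bonds have come at the saddle point; over 44 steps of the class, computed alike, the median is 62%, and the middle eight tenths run from 61% to 63%: this step lies at the lower edge of that span. Halved at the median of their reaction energies, +8.6 kcal/mol, these steps show a median of 62% at the saddle points of the less uphill half and of 62% in the other half: in this class the two halves do not part clearly; this step is of the less uphill half. Three classes computed alike, in the order of their median reaction energies, each with that median and with the median of how far the bonds have come at its saddle points: 165 steps of the kind a Curtius rearrangement: -47.7 kcal/mol, 35%; 415 steps of the kind a 1,3-dipolar cycloaddition of a nitrone to an alkene: -20.9 kcal/mol, 39%; this step's own class, 44 steps: +8.6 kcal/mol, 62%. Over the steps of this step's class the bond in C5-O6's place is the further along at the saddle point in 100 of every 100, the one in S2-C3's place in 0; in 0 the two are level or no call can be made; in this step C5-O6 is the further along. B3LYP-D3(BJ)/def2-SVP puts this step's barrier too low: on the same geometries ωB97M-V/def2-TZVP gives 38.3 kcal/mol. For steps of this kind ωB97M-V/def2-TZVP puts the reaction energy about 9 kcal/mol higher than B3LYP-D3(BJ)/def2-SVP does, which would make it about +13 kcal/mol for this step. At ωB97M-V/def2-TZVP the median reaction energy for this step's class would be about +18 kcal/mol in place of +8.6 kcal/mol. At ωB97M-V/def2-TZVP the median reaction energy for the Curtius rearrangement would be about -56 kcal/mol in place of -47.7 kcal/mol.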